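Bonds to make and break in `O=[CH:3][CH2:1]O.CO[CH:2]=[CH2:9]>>CO[CH:2]([CH2:9][CH:3]=O)[CH2:1]O`: C1-C2 and C3-C9 form, C1-C3 breaks, and C2-C9 drops to a single bond. The steps of its class are taken from two public data sets and computed anew: those in which the same pattern of bonds between the same elements forms, breaks and changes in order.

The molecule on the left is glycolaldehyde, a chain of two carbons. C3 is its aldehyde carbon, carrying the carbonyl oxygen and one hydrogen. C1 is its methylene carbon, carrying the hydroxyl group and two hydrogens. The single bond C1-C3 joins these two carbons, and it is the one carbon-carbon bond in the molecule. The molecule on the right is methyl vinyl ether. Its two alkene carbons are not alike as drawn: C2 carries the methoxy group and one hydrogen, while C9 is a bare methylene end with two hydrogens. Neither reactant has a ring, and no formal charge is drawn on either of them.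

Glycolaldehyde comes apart at C1-C3, and each of its two carbons goes to one end of the double bond: the hydroxymethyl unit on C1 goes to C2, and the formyl unit on C3 goes to C9. No hydrogen changes places, and no bond to oxygen is made or broken. At the saddle point the reacting atoms form a ring of four atoms, running C1, C2, C9, C3. The product is an open chain of four carbons, and what is new in it is the pair of bonds C1-C2 and C3-C9. C2 now bears the hydroxymethyl carbon C1 beside its methoxy group, and C9 now bears the aldehyde carbon C3.

Geometries from B3LYP-D3(BJ)/def2-SVP; on them electronic energies in the gas phase, barriers from the separated molecules. -5.5 kcal/mol: by so much this step's barrier moves from B3LYP/def2-SVP, 56.4 kcal/mol, to B3LYP-D3(BJ)/def2-SVP, 50.9 kcal/mol. For that change the class's median is -7.1 kcal/mol over 189 steps computed alike; eight of ten lie between -8.6 kcal/mol and -5.6 kcal/mol; this step lies over the upper end of that span. What to allow for on a next step of this class computed alike: 1.5 kcal/mol around the barrier at B3LYP/def2-SVP with the class's median added, as in eight of ten or more of these steps. For this step the sum did not come within the allowance: 49.3 kcal/mol, 1.6 kcal/mol from its barrier at B3LYP-D3(BJ)/def2-SVP; with nothing added the two barriers lie 5.5 kcal/mol apart; this step is itself among the 189 steps counted.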